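`CC1(C)[C@H]2CC[C@]1(C)[C@@H](NC(=O)CCn1c3ccccc3n[c:9]1[CH:4]1[CH2:1][CH2:5][N:6]([C:3](=O)[O:8]C(C)(C)C)[CH2:7][CH2:2]1)C2`

A: A benzimidazole hangs on C4 through C9, and a tert-butyl carbamate hangs on N6 through C3. `CC1(C)[C@H]2CC[C@]1(C)[C@@H](NC(=O)CCn1c3ccccc3n[c:9]1[CH:4]1[CH2:1][CH2:5][N:6]([C:3](=O)[O:8]C(C)(C)C)[CH2:7][CH2:2]1)C2`

B: Beyond the benzimidazole, the ring nitrogen beside C9 carries a methylene chain that ends in an amide, and the amide nitrogen holds a bridged bicyclic cage with methyl groups on it.

A: That far end sits well away from the part that moves, the ring C7-C2-C4-C1-C5-N6. Its carbons C1, C2, C5 and C7 are methylene groups, C4 holds a single hydrogen beside C9, and N6 has no hydrogen at all, with bonds to C5, C7 and C3.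

B: The motion is a piperidine ring moving out of its chair.

A: The drawing leaves the shapes along this path and their energies open. Where do we take them from?

B: Behind the structures and energies stands a neural network potential, OrbMol v2.

A: Which way does the benzimidazole point at the start, as seen from the ring?

B: In the chair, C9 on C4 is equatorial.

A: And what shape does the ring reach at the far end of the path?

B: The two minima are a chair and a twist-boat.

A: N6 carries the carbonyl of C3 and sits in the moving ring. Does it turn pyramidal on the way?

B: At the top the angle sum at N6 comes to 360°; it is about 360° in the chair and about 360° in the twist-boat.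

A: Does the carbamate tilt about its bond to the ring?

B: At the top the tilt about C3-N6, counted from flat, comes to about 0°.

A: What stands behind these geometries?

B: The potential was trained to match ωB97M-V in def2-TZVPD.

A: How deep is the ring's pucker at each point?

B: The ring's puckering amplitude is 0.56 Å in the chair, 0.62 Å at the top and 0.76 Å in the twist-boat.

A: And what does the climb cost?

B: Values are gas-phase electronic energy, counted from the starting minimum.

A: The path crosses a saddle point 6.6 kcal/mol above the start.

B: A single starting conformer lies behind the barrier.

A: Where does the path settle after that?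

B: The second minimum sits 3.8 kcal/mol above the first. The profile also carries a return barrier of 2.8 kcal/mol.

A: Does this path finish the whole flip of the ring?

B: This is the first leg of a ring inversion; the way on to the other chair was not computed.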